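`O=[C:1]=[CH:8]F.CC(C)[CH:5]=[C:3]=O`

C8-C3 and C1-C5 form between the two reactants, and C8-C1 and C5-C3 each drop to a single bond; no bond breaks as drawn, and every atom of both molecules reappears in the product. The whole step is written `O=[C:1]=[CH:8]F.CC(C)[CH:5]=[C:3]=O>>CC(C)[C@H:5]1[C:1](=O)[C@@H:8](F)[C:3]1=O`.

One reactant, `O=[C:1]=[CH:8]F`, is fluoroketene. Its C1 carries an oxygen through a double bond and has no other substituent, while its C8 carries one hydrogen and the fluorine. The fluorine therefore sits directly on a reacting atom, next to C1. The other reactant, `CC(C)[CH:5]=[C:3]=O`, is isopropylketene. Its C3 likewise carries a doubly bonded oxygen and no other substituent, and its C5 carries one hydrogen and the isopropyl group. That group is attached through its central carbon, which bears two methyl groups, and it stands next to C3.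

The product, `CC(C)[C@H:5]1[C:1](=O)[C@@H:8](F)[C:3]1=O`, is a four-membered ring of carbon atoms with two ketone groups. Going round the ring, the atoms run C5, C1, C8, C3 and back to C5. C1 and C3 are the two ketone carbons; each keeps its oxygen and now has three neighbours in place of two. C8 keeps its hydrogen and fluorine, and C5 keeps its hydrogen and isopropyl group, so each of these two atoms now has four neighbours in place of three. The fluorine and the isopropyl group thus end up on the two ring carbons that are not ketone carbons, with C1 and C3 lying between them on either side. Both C5 and C8 are drawn as stereocentres in the product.

A card of this reaction's class is counted over 40 reactions that we have computed ourselves, each with a path that joins its two ends; each is, as drawn, a [2+2] cycloaddition of two ketenes to a cyclobutane-1,3-dione; all of them pair two ketenes with at most one group each. A barrier counts from the separated molecules; all energies are electronic, at ωB97M-V/def2-TZVP//B3LYP-D3(BJ)/def2-SVP in the gas phase. The card's barriers have a median of 16.1 kcal/mol; eight of ten lie between 8.6 kcal/mol and 20.6 kcal/mol. With each member left out in turn, the median of the others misses its barrier by 4.3 kcal/mol on the mean and comes within two kcal/mol for 25% of them. The card's estimate for this reaction, made without it, comes to 16.5 kcal/mol. The barrier from the calculation itself is 3.7 kcal/mol. This barrier lies under the lower end of the span in which eight of ten of the card's barriers lie. The estimate missed by 12.8 kcal/mol, too high; that is larger than the card's mean error of 4.3 kcal/mol. At the saddle point, for C8-C3 eight of ten of the card's reactions have 1.70 Å to 1.91 Å, the card estimates 1.75 Å, and the calculation gives 2.88 Å; for C1-C5 eight of ten of the card's reactions have 2.57 Å to 2.84 Å, the card estimates 2.71 Å, and the calculation gives 1.92 Å. The saddle point is early, judged by how far the bond changes have come.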